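Two bonds have to change in `COC(=O)C[CH2:2][N+:7]#[C-:6]>>COC(=O)C[CH2:2][C:6]#[N:7]`: C2-C6 forms and C2-N7 breaks. Let us read the structures slowly, and you will see what that pair of changes amounts to.

What stands on the left? A short chain with an ester group at one end and an isocyano group at the other, and two methylene carbons between them. C2 is the methylene carbon that carries the isocyano group, and it is bound to N7. Which atom is the end atom of that group? C6, bound to N7 and to nothing else. As drawn, N7 bears a formal positive charge and C6 a formal negative one.

Now the right side. The same chain stands there, but C2 carries C6, and N7 is the end atom, bound to C6 alone. Neither of these two atoms bears a formal charge on the right.

Count the bonds, as you would on the board. C6 has three on the left, all to N7, and four on the right, three to N7 and one to C2. N7 has four on the left, three to C6 and one to C2, and three on the right, all to C6. The carbon-nitrogen triple bond is drawn on both sides.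

Count the atoms too, and you get the same list on both sides, so this is an isomerisation: nothing enters and nothing leaves.

What about the rest of the molecule? The ester group and the other methylene carbon carry none of the bonds that change. C2 keeps its two hydrogens and its bond to that other methylene carbon. So the whole task of the step lies at C2, which gives up one atom of the pair and takes up the other.

How high is the pass between left and right?

No structure was relaxed in a solvent: each number there rests on single points at the gas-phase geometries and is set against the gas phase; energies are electronic, at B3LYP-D3(BJ)/def2-SVP, the barrier counted from the minimum at the reactant end of the path; 0.5 kcal/mol or less counts as about the same.

For this exchange at C2 the calculation finds a barrier of 43.8 kcal/mol in the gas phase.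

For acetonitrile, the conductor-like model raises the barrier by 0.9 kcal/mol; SMD raises it by 0.2 kcal/mol: the second counts as about the same as in the gas phase.

For toluene, the conductor-like model raises the barrier by 0.5 kcal/mol; SMD leaves it unchanged to the tenth of a kcal/mol: both count as about the same as in the gas phase.

Acetonitrile and toluene leave the barrier about where the other does, 0.4 kcal/mol apart, both in the conductor-like model.

By charge is meant the IAO charge.

The labelled atoms are C2, the methylene carbon, and N7 and C6 of the isocyano group as drawn, and at them C2-C6 forms and C2-N7 breaks.

The labelled atoms bear about as much charge, whatever its sign, at the transition state as at the reactant end of the path.

Take 100 steps computed alike whose labelled atoms bear about as much charge, signs aside, at the transition state: acetonitrile in the conductor-like model lowers the barrier in 47 of them, leaves it about the same in 35 and raises it in 18; this step is among the 18 with the higher barrier; in SMD acetonitrile leaves this step's barrier about the same.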